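Question: for the exo cycloaddition of `[CH2:9]=[CH:2][C:5](=[CH2:7])C` with `O=C1C=CC(=O)[C:6](Cl)=[CH:1]1`, how high is the barrier, how long are the two new bonds at the transition state, and where on the way from reactants to product does that transition state lie?

The forecaster could see the drawn structures, the list of bonds that change, the level of theory and the medium. It could see no energy, no length, no bond order and no charge from the calculation. To fix the names, partner A is `[CH2:9]=[CH:2][C:5](=[CH2:7])C`, which bears C2, C5, C7 and C9, and partner B is `O=C1C=CC(=O)[C:6](Cl)=[CH:1]1`, which bears C1 and C6. The drawn structures already tell the course of the bonding. C9-C6 forms and C7-C1 forms, and a new ring of carbon atoms is fused onto the quinone ring of the product. C9-C2 drops to a single bond, C5-C7 drops to a single bond, C6-C1 drops to a single bond, and C2-C5 rises to a double bond. The methyl group stands on C5, next to C7. The chlorine stands on C6, which has four non-hydrogen neighbours in the product. The reacting atoms form a ring of six at the transition state, and the arrangement treated is exo.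

From these structures the forecaster reasoned as follows. It reasoned that the two carbonyl groups beside C6-C1 and the chlorine should make the quinone a strong acceptor of electrons. The methyl group on C5 was thought to push electrons into the diene. The forecaster concluded that this pairing should give a barrier below that of partners without such groups. On the two new bonds, the forecaster argued that bonding to the chlorine-bearing C6 should be the harder part. It thought that the chlorine would leave C1 as the more electrophilic end of the double bond. It reasoned that the methyl group should make C7 the more nucleophilic end of the diene. The forecaster inferred that C7-C1 would be the shorter contact and C9-C6 the longer one. Since both contacts were pictured as still distant from their final lengths, and the reaction was assumed to release energy, the forecaster expected an early transition state.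

Now the calculation, beginning with geometry. The optimised saddle point has C9-C6 at 2.38 Å at the transition state. On this contact, the forecast of 2.50 Å for C9-C6 is 0.12 Å longer than the calculated value and counts as a hit. The other new bond appears in the same structure as C7-C1 at 2.13 Å. The forecast of 2.15 Å for C7-C1 is 0.02 Å longer than the calculated value and counts as a hit. For reference, the finished bonds are C9-C6 at 1.52 Å at the product end of the path and C7-C1 at 1.55 Å.

The next question is how far the bonding has come. A word on definitions: bond orders are Wiberg bond orders in the IAO basis and charges are IAO charges, at B3LYP-D3(BJ)/def2-SVP. By this measure C9-C6 stands at 28% of its change in bond order at the transition state, and C7-C1 stands at 44% of its change in bond order. In the calculation the two forming bonds have made 36% of their change in bond order on average. The position of the saddle point along the path: the blind forecast that the transition state would be early holds: the transition state is early.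

The electron flow between the two molecules can be read in the same analysis, where partner A has given up 0.21 e of charge at the transition state. The frontier orbitals are part of that picture, since the gap from the HOMO of partner A to the LUMO of partner B at B3LYP-D3(BJ)/def2-SVP, 2.5 eV, is smaller than the gap from the HOMO of partner B to the LUMO of partner A at B3LYP-D3(BJ)/def2-SVP, 7.0 eV.

The energy remains. As a convention, barriers are counted from the separated molecules; unless something else is named they are given in electronic energy, in the gas phase, at ωB97M-V/def2-TZVP//B3LYP-D3(BJ)/def2-SVP. The overall change is a -46.6 kcal/mol reaction energy in electronic energy between the separate, relaxed molecules of the two sides at ωB97M-V/def2-TZVP//B3LYP-D3(BJ)/def2-SVP in the gas phase. The climb to the exo saddle point is a barrier in electronic energy above the separated molecules at ωB97M-V/def2-TZVP//B3LYP-D3(BJ)/def2-SVP in the gas phase that comes to 16.9 kcal/mol. As to the height, the blind forecast of 13.0 kcal/mol for the barrier in electronic energy above the separated molecules at ωB97M-V/def2-TZVP//B3LYP-D3(BJ)/def2-SVP in the gas phase lies 3.9 kcal/mol under the calculated value.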